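Phenyl member: `c1ccc(/[CH:6]=[CH:7]\[CH2:5][O:1][C:4]#[N:3])cc1>>c1ccc([C@H:6]([N:3]=[C:4]=[O:1])[CH:7]=[CH2:5])cc1`

Isopropoxy member: `CC(C)O/[CH:6]=[CH:7]\[CH2:5][O:1][C:4]#[N:3]>>CC(C)O[C@@H:6]([CH:7]=[CH2:5])[N:3]=[C:4]=[O:1]`

The two reactions drawn here belong to one class: read from left to right, each is a [3,3]-sigmatropic rearrangement of an allylic cyanate or thiocyanate to an isocyanate or isothiocyanate.

One change between the two structures: the group on C6. The phenyl member has a phenyl ring there, bonded through a ring carbon; the isopropoxy member has an isopropoxy group, bonded through its oxygen. Everything else in the reacting part is shared, so the labels work for both. Each reactant is a cyanate on a three-carbon allyl chain. C5 is the methylene end and carries O1, C7 is the middle carbon, and C6 is the far end, joined to C7 by a double bond. O1 holds the cyano group, with C4 triple-bonded to N3.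

Bond changes, same in both: N3-C6 forms and O1-C5 breaks. C7-C6 drops to a single bond, and C5-C7 rises to a double bond. N3-C4 is drawn triple on the left and double on the right, and C4-O1 is drawn single on the left and double on the right.

Worth marking: the varied group sits directly on C6, an atom that gains a bond, the new one to N3. Each product is an isocyanate, with N3 on C6 and C4 between N3 and O1. C6 also bears a vinyl group made of C7 and C5, plus the varied group, and it is drawn as a stereocentre.

A barrier means, for both members, the height above the reactant at its lowest located minimum; the geometries come from B3LYP-D3(BJ)/def2-SVP for both levels; at 1.0 kcal/mol or less a gap counts as too close to call; electronic energy and the gas phase hold for every barrier here.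

The barriers at B3LYP-D3(BJ)/def2-SVP are 14.5 kcal/mol for the phenyl member and 9.3 kcal/mol for the isopropoxy member, a gap of 5.2 kcal/mol with the isopropoxy member as the lower.

For the phenyl member the barrier at B3LYP-D3(BJ)/def2-TZVP is 12.2 kcal/mol, for the isopropoxy member it is 6.8 kcal/mol: the isopropoxy member has the lower one, by 5.4 kcal/mol.

The barriers move by -2.3 kcal/mol for the phenyl member and by -2.5 kcal/mol for the isopropoxy member between B3LYP-D3(BJ)/def2-SVP and B3LYP-D3(BJ)/def2-TZVP: the gap (the isopropoxy member's barrier less the phenyl member's) goes from -5.2 kcal/mol to -5.4 kcal/mol and so moves by 0.2 kcal/mol.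

Among 206 counted pairs that 148 reactions of the class form, barriers move by 2.0 kcal/mol in the median, gaps by 0.4 kcal/mol, each taken without its sign; in eight of ten pairs the gap moves by 0.7 kcal/mol at most; where the gap is called at B3LYP-D3(BJ)/def2-SVP, in 141 pairs, the order holds at B3LYP-D3(BJ)/def2-TZVP in 134, turns in none and is too close to call in 7; this pair is among those counted.

Turning to a further pair of the class, carry the gap over from B3LYP-D3(BJ)/def2-SVP to B3LYP-D3(BJ)/def2-TZVP unchanged and allow 0.7 kcal/mol, which covers eight cases of ten; a barrier by itself moves by 2.0 kcal/mol in the median, at least twice as far as a gap (0.4 kcal/mol); none of these numbers says how accurate either level is.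

This pair's own move of the gap, 0.2 kcal/mol, lies within the 0.7 kcal/mol of eight in ten; the pair's order holds: the isopropoxy member has the lower barrier at B3LYP-D3(BJ)/def2-SVP and at B3LYP-D3(BJ)/def2-TZVP.

How often such an estimate holds was counted on some computed cases of the class; for further cases it may hold less often.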